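Student: On the way to the transition state of `N#CC[N:3]=[N+:1]=[N-:4].CC(C)O[CH:6]=[CH2:9]>>CC(C)O[C@@H:6]1[N:4]=[N:1][N:3](CC#N)[CH2:9]1`, is it the central nitrogen of the azide group whose charge changes most toward negative?

Tutor: As drawn, an azide with a cyanomethyl group meets a vinyl ether with an isopropoxy group, and a five-membered ring closes. Two bonds form: N3-C9 and N4-C6. To name the molecules, partner A is `N#CC[N:3]=[N+:1]=[N-:4]`, which bears N1, N3 and N4, and partner B is `[CH2:9]=[CH:6]OC(C)C`, which bears C6 and C9. For the azide and the vinyl group, where the path begins, the two partners lie side by side in one complex.

In e, and in the order reactant end of the path, transition state, product end, the labelled atoms bear these IAO charges, at B3LYP-D3(BJ)/def2-SVP: N3 -0.29, -0.21, -0.10; N1 0.33, 0.17, -0.02; N4 -0.16, -0.19, -0.21; C9 -0.39, -0.28, -0.18; C6 0.07, 0.06, 0.16.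

N1 is the middle nitrogen of the azide group, drawn with a formal positive charge between N3 and N4, and the largest shift toward negative charge among the labelled atoms on the way to the transition state is N1's: 0.16 e. C9 is the terminal methylene carbon of the vinyl group, joined to C6 by the drawn double bond, and on the way to the transition state C9 has become more positive by 0.11 e: the largest such shift among the labelled atoms. Counted over the whole vinyl ether, isopropoxy group included, partner B as a whole bears a net charge of +0.14 e at the transition state: it has given up that much negative charge to the other partner.

Again reactant end, transition state, product end of the path: the Wiberg orders (IAO basis, at B3LYP-D3(BJ)/def2-SVP) of the bonds that change: N3-C9 0.00, 0.34, 0.98; N4-C6 0.00, 0.31, 0.95; N3-N1 1.51, 1.37, 1.15; C9-C6 1.85, 1.49, 0.98; N1-N4 2.33, 2.10, 1.81.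

The transition state has a single imaginary frequency of 414i cm-1; the stretching of the two forming bonds in that mode is shared about evenly: N3-C9 52%, N4-C6 48%.

Added up over the changing bonds that end at one atom, the Wiberg orders at the reactant end of the path, at the transition state and at the product end come to: N1 (N3-N1 and N1-N4): 3.84, 3.47, 2.96, at the transition state neither lowest nor highest by as much as 0.10; C9 (N3-C9 and C9-C6): 1.85, 1.83, 1.96, at the transition state neither lowest nor highest by as much as 0.10.

For the closing of the ring between the azide group and the vinyl group the calculation gives a barrier of 21.4 kcal/mol in electronic energy above the separated molecules at ωB97M-V/def2-TZVP//B3LYP-D3(BJ)/def2-SVP in the gas phase.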